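What does this step do to its labelled atoms, and what margin does its class call for on a further step? In `N#C[C:8]1=[CH:5]CC[CH:1]=[CH:4]1.O=[N+]([O-])[CH:9]=[CH2:3]>>N#C[C:8]1=[CH:4][C@@H:1]2CC[C@H:5]1[C@@H:9]([N+](=O)[O-])[CH2:3]2`, the cyano group sits on C8, next to the reacting carbon C5, and the nitro group sits directly on the reacting carbon C9. The step drawn here, read from left to right, is a Diels-Alder reaction.

Two molecules stand on the left. One is a six-membered carbon ring with the double bonds C5-C8 and C4-C1, which are joined through C8-C4; two methylene groups link C5 to C1 along the other side of the ring. The other molecule is nitroethene, with the double bond C9-C3. C5, C1 and C9 each carry one hydrogen, and C3 is a methylene end. One molecule stands on the right: a bicyclic compound with C5 and C1 as bridgeheads, spanned by three bridges of two carbons each, namely the two methylene groups, the pair C8 and C4, and the pair C9 and C3. Two bonds form, C5-C9 and C1-C3. C5-C8, C4-C1 and C9-C3 each drop to a single bond, and C8-C4 rises to a double bond. In the product, the cyano-bearing C8 and the nitro-bearing C9 are both bonded to C5.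

Electronic energies in the gas phase are used throughout; each reaction energy is taken between the separate, relaxed molecules of the two sides; the geometries come from B3LYP-D3(BJ)/def2-SVP and stay the same at both levels. This step's reaction energy reads -32.8 kcal/mol at B3LYP/def2-SVP and -42.1 kcal/mol at B3LYP-D3(BJ)/def2-SVP; the shift is -9.3 kcal/mol. Within the class, over 4,069 counted steps, shifts run from -11.3 kcal/mol to -7.7 kcal/mol in eight cases of ten, with a median of -9.3 kcal/mol; this step is among those counted and lies inside that span. Given a further step of the class, take 9.3 kcal/mol off its reaction energy at B3LYP/def2-SVP to estimate the one at B3LYP-D3(BJ)/def2-SVP, usually to within 2.0 kcal/mol (how far the span above reaches from its median); the margin tells how well the one level can stand in for the other in this class, not how accurate either is. On this step -32.8 kcal/mol less 9.3 kcal/mol gives -42.1 kcal/mol, which is the value computed at B3LYP-D3(BJ)/def2-SVP to the tenth.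

How often such an estimate holds was counted on some computed cases of the class; for further cases it may hold less often.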